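Five atoms make up the ring at the saddle point, and I read them off the drawing: `[CH2:7]=[N+:5]=[N-:4].CN(C)C(=O)C[C:6]#[CH:3]>>CN(C)C(=O)C[C:6]1=[CH:3][CH2:7][N:5]=[N:4]1`. They are C7, N5, N4, C6 and C3. I walk round that ring. C7 is the methylene end of the left-hand molecule, and it is bonded to N5. N5 carries the plus charge as drawn, and N4 carries the minus charge. On the right-hand partner, C3 bears a hydrogen, and C6 bears the methylene link to the dimethylamide group. C3-C6 is drawn triple on the left and double on the right.

Two bonds form: C7-C3 is a new bond, and N4-C6 is a new bond. C7-N5 drops to a single bond. The product carries no formal charges. The step drawn here, read from left to right, is a 1,3-dipolar cycloaddition of a diazo compound to an alkyne.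

Now the calculation. The saddle point and the minima on both sides were optimised at B3LYP-D3(BJ)/def2-SVP. Every other level is a single point on those structures. I have two questions. How high is the saddle point at the level of its geometry? What do the other levels give for it?

What follows is electronic energy at B3LYP-D3(BJ)/def2-SVP in the gas phase, with each barrier counted from the separated molecules, wherever nothing else is named. I start at home, where the saddle point stands at a barrier of 13.0 kcal/mol in electronic energy above the separated molecules at B3LYP-D3(BJ)/def2-SVP in the gas phase. The next single point gives a barrier of 12.2 kcal/mol in electronic energy above the separated molecules at PBE0-D3(BJ)/def2-SVP//B3LYP-D3(BJ)/def2-SVP in the gas phase. The last one in my list gives a barrier of 16.6 kcal/mol in electronic energy above the separated molecules at ωB97X-D/6-311+G(d,p)//B3LYP-D3(BJ)/def2-SVP in the gas phase.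

Now the product side, `CN(C)C(=O)CC1=CCN=N1`. I begin again at the level of the geometry and write down a reaction energy of -57.5 kcal/mol in electronic energy between the separate, relaxed molecules of the two sides at B3LYP-D3(BJ)/def2-SVP in the gas phase. The next entry in my notes is a reaction energy of -66.3 kcal/mol in electronic energy between the separate, relaxed molecules of the two sides at PBE0-D3(BJ)/def2-SVP//B3LYP-D3(BJ)/def2-SVP in the gas phase. I close this column with a reaction energy of -59.6 kcal/mol in electronic energy between the separate, relaxed molecules of the two sides at ωB97X-D/6-311+G(d,p)//B3LYP-D3(BJ)/def2-SVP in the gas phase.

Back to the saddle point, and I set each single point beside the level of the geometry, in the same order. In electronic energy in the gas phase, the change from B3LYP-D3(BJ)/def2-SVP to PBE0-D3(BJ)/def2-SVP//B3LYP-D3(BJ)/def2-SVP moves the barrier, counted from the separated molecules, by 0.8 kcal/mol: the two values count as about the same. I take the remaining pair now. In electronic energy in the gas phase, the change from B3LYP-D3(BJ)/def2-SVP to ωB97X-D/6-311+G(d,p)//B3LYP-D3(BJ)/def2-SVP raises the barrier, counted from the separated molecules, by 3.6 kcal/mol.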